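Notes to self on the rearrangement of `C/[CH:8]=[CH:4]/[CH2:5][O:9]/[CH:3]=[CH:1]/c1ccncc1` into `C[C@H:8]([CH:4]=[CH2:5])[C@H:1](c1ccncc1)[CH:3]=[O:9]`. What the forecaster could see: the two drawn structures, the bonds that change, and the level and medium that were asked for. What it could not see: any number from the calculation, neither a length nor an energy.

Reading the drawing for myself. O9 links the methylene carbon C5 to the vinyl carbon C3. C3 is doubly bonded to C1, and C1 carries the pyridyl ring. On the other side C5 is joined to C4, C4 is doubly bonded to C8, and C8 carries the methyl group. In the step C1-C8 forms and O9-C5 breaks. C3-O9 rises to a double bond and so does C5-C4, while C1-C3 drops to a single bond and C4-C8 does likewise. The product is an aldehyde with a terminal vinyl group and two new stereocentres, at C1 and C8. The reacting atoms make a ring of six at the transition state, a chair.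

Now the forecast, retold briefly. The forecaster reasoned that the conjugation between the pyridyl ring and the enol ether double bond would be lost as C1 pyramidalises, and that this should push the barrier up somewhat against an unsubstituted parent. It pictured a transition state with partial charge separation, in which the oxygen end would be enolate-like and the allyl end would be cation-like. The forecaster thought that the pyridyl ring could take up negative character on C1 and that the methyl group could support positive character on C8. To the forecaster both effects should give a dissociative geometry, with the breaking bond expected to be stretched and the forming bond expected to be still long. It reasoned that the two sides of the bond reorganisation would be roughly in balance, so the guessed position of the saddle point was central. The forecaster inferred its barrier from the lost conjugation and from what it assumed to be the usual cost of a pericyclic reorganisation of this type.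

On to the geometry of the optimised saddle point. The forming bond comes out as a C1-C8 distance of 2.44 Å at the transition state, on its way to a C1-C8 distance of 1.55 Å at the product end of the path. The blind forecast of 2.35 Å for C1-C8 at the transition state came out 0.09 Å too short, which counts as a hit. The ether bond starts from an O9-C5 distance of 1.43 Å at the reactant end of the path and reaches an O9-C5 distance of 2.04 Å at the transition state. For this second length, the forecast of 2.00 Å for O9-C5 came out 0.04 Å too short, which counts as a hit.

How far along is each bond? A convention is needed here: charges are IAO charges and bond orders are Wiberg bond orders in the IAO basis, at B3LYP-D3(BJ)/def2-SVP. The computed structure has a bond order of 0.26 for C1-C8 at the transition state and a bond order of 0.34 for O9-C5. Counted as progress, C1-C8 has made 27% of its change in bond order, and O9-C5 has made 64% of its change in bond order. The calculation also says that on average the two forming and breaking bonds stand at 45% of their change in bond order. As to where the saddle point lies on the path: the blind forecast that the transition state would be central holds: the saddle point is central.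

Last the energy, with its convention up front: unless something else is named, an energy here is an electronic energy at ωB97M-V/def2-TZVP on geometries from B3LYP-D3(BJ)/def2-SVP in the gas phase, and a barrier is counted from the minimum at the reactant end of the path. The climb out of the reactant minimum is a barrier of 30.0 kcal/mol in electronic energy above the minimum at the reactant end of the path at ωB97M-V/def2-TZVP//B3LYP-D3(BJ)/def2-SVP in the gas phase. The blind forecast of 27.0 kcal/mol for the barrier in electronic energy above the minimum at the reactant end of the path at ωB97M-V/def2-TZVP//B3LYP-D3(BJ)/def2-SVP in the gas phase came out 3.0 kcal/mol too low.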